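`CC(=O)c1cc[c:5]([O:1]/[C:2](C(F)(F)F)=[N:4]/C)cc1>>CC(=O)c1cc[c:5]([N:4](C)[C:2](C(F)(F)F)=[O:1])cc1`

`C/[N:4]=[C:2](\C(F)(F)F)[O:1][c:5]1ccc([N+](=O)[O-])cc1>>C[N:4]([C:2](C(F)(F)F)=[O:1])[c:5]1ccc([N+](=O)[O-])cc1`

Read from left to right, both reactions drawn here are of one class: each is a Chapman rearrangement.

The two reactants differ at a single place: the acetyl member carries an acetyl group on its benzene ring, and the nitro member carries a nitro group at that same ring position. The remaining atoms of the two drawings are alike, and each atom label names the same atom in both. Each reactant is an aryl imidate. The ring carbon C5 is bonded to the oxygen O1, and O1 is bonded to C2. C2 bears a trifluoromethyl group and is joined by a double bond to the nitrogen N4, which bears a methyl group. The acetyl group is attached through its carbonyl carbon, the nitro group through its nitrogen, and each stands on the ring carbon para to C5. That ring carbon lies three ring bonds from C5. The varied group therefore sits neither on a reacting atom nor next to one, but further off. In each reaction, C5-N4 forms and C5-O1 breaks. In the same step, O1-C2 rises to a double bond and C2-N4 drops to a single bond. Each product is a trifluoroacetamide: N4 is bonded to the methyl carbon, to C5 and to C2, and O1 is the carbonyl oxygen on C2. The acetyl or nitro group stays on its ring carbon.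

Either member's barrier starts from the reactant at its lowest located minimum; electronic energy and the gas phase hold for every barrier here; the geometries come from B3LYP-D3(BJ)/def2-SVP for both levels; at 1.0 kcal/mol or less a gap counts as too close to call. At B3LYP-D3(BJ)/def2-SVP, the acetyl member has a barrier of 41.8 kcal/mol and the nitro member one of 40.5 kcal/mol: the two lie 1.3 kcal/mol apart, and the nitro member has the lower barrier. For the acetyl member the barrier at B3LYP-D3(BJ)/def2-TZVP is 40.3 kcal/mol, for the nitro member it is 39.2 kcal/mol, a gap of 1.1 kcal/mol with the nitro member as the lower. From B3LYP-D3(BJ)/def2-SVP to B3LYP-D3(BJ)/def2-TZVP the acetyl member's barrier moves by -1.5 kcal/mol and the nitro member's by -1.3 kcal/mol; the gap between the two, counted as the nitro member's barrier less the acetyl member's, changes from -1.3 kcal/mol to -1.1 kcal/mol, by 0.2 kcal/mol. Taking the counted pairs of the class together, 178 pairs of 132 reactions, the sizes of the moves have these medians: 0.6 kcal/mol for a barrier, 0.3 kcal/mol for a gap; for eight of ten gaps the move is 0.7 kcal/mol or less; where the gap is called at B3LYP-D3(BJ)/def2-SVP, in 99 pairs, the order holds at B3LYP-D3(BJ)/def2-TZVP in 83, turns in none and is too close to call in 16; the count holds this pair too. Turning to a further pair of the class, the gap at B3LYP-D3(BJ)/def2-SVP stands for the gap at B3LYP-D3(BJ)/def2-TZVP, give or take 0.7 kcal/mol in eight cases of ten; a barrier by itself moves by 0.6 kcal/mol in the median, at least twice as far as a gap (0.3 kcal/mol); what is counted is how the change of level carries through a pair, not the error of either level. This pair's own move of the gap, 0.2 kcal/mol, lies within the 0.7 kcal/mol of eight in ten; the pair's order holds: the nitro member has the lower barrier at B3LYP-D3(BJ)/def2-SVP and at B3LYP-D3(BJ)/def2-TZVP.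

How often such an estimate holds was counted on some computed cases of the class; for further cases it may hold less often.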